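Read as drawn, `CC(=O)Oc1cc[c:5]([O:2]/[C:3](C)=[N:1]/C)cc1>>CC(=O)Oc1cc[c:5]([N:1](C)[C:3](C)=[O:2])cc1` carries a methyl group on C3, a methyl group on N1 and a six-membered carbon ring on O2, joined to that oxygen through C5. As drawn, from left to right, this step is a Chapman rearrangement. The reactant is an imidate: C3 stands between O2 and N1, with a single bond to the oxygen and a double bond to the nitrogen, and its third substituent is the methyl group. N1 has two neighbours, C3 and its methyl group, and bears no hydrogen. O2 also has two neighbours, C3 and C5. C5 is a ring carbon with no hydrogen, flanked by two ring carbons that each bear one. At the ring position para to C5 stands an acetate group, attached through its single-bonded oxygen; it appears unchanged on the right-hand side. The reacting atoms make up a chain in the reactant, running C5, O2, C3, N1, and the atoms at its two ends are the ones that become joined. C5-N1 forms and C5-O2 breaks in the same step. O2-C3 rises to a double bond, and C3-N1 drops to a single bond. The product is a tertiary amide: N1 now bears the ring, its methyl group and C3, while C3 bears its methyl group, N1 and a doubly bonded O2, which has no other neighbour. Barriers from the reactant at its lowest located minimum, in electronic energy, in the gas phase, on geometries optimised at B3LYP-D3(BJ)/def2-SVP. At B3LYP-D3(BJ)/def2-SVP this step's barrier is 40.9 kcal/mol, at ωB97M-V/def2-TZVP 40.7 kcal/mol: a move by -0.2 kcal/mol. Of its class 102 steps are computed alike: for them that move has a median of +0.3 kcal/mol, and eight of ten lie between -0.8 kcal/mol and +1.2 kcal/mol: this step lies inside that span. The class's median move, +0.3 kcal/mol, is small: what counts on a next step of this class computed alike is the allowance: the barrier at B3LYP-D3(BJ)/def2-SVP with the median added came within 1.1 kcal/mol of the barrier at ωB97M-V/def2-TZVP in eight of ten or more of these steps. Tried on this step: 41.2 kcal/mol expected, 40.7 kcal/mol found at ωB97M-V/def2-TZVP: off by 0.5 kcal/mol, inside the allowance.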